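Question: how high is the barrier of the step below, and by how much does that number differ from one level of theory to another?

In `Clc1cccc(/[CH:3]=[S+:2]/[O-:4])c1`, C3 carries a hydrogen and a phenyl ring with a chlorine atom in the meta position, and it is doubly bonded to S2, which carries O4 with its negative charge. In the alkyne `C[C:8]#[C:1]CC#N`, a methyl group sits on C8 and a cyanomethyl group sits on C1. The product is `C[C:8]1=[C:1](CC#N)[C@@H:3](c2cccc(Cl)c2)[S:2][O:4]1`, which has a ring of five atoms containing sulfur and oxygen side by side. C3-C1 and O4-C8 are the new bonds. C3-S2 drops to a single bond, and C1-C8 drops to a double bond. The step drawn here, read from left to right, is a 1,3-dipolar cycloaddition of a sulfine (a thiocarbonyl oxide) to an alkyne. At the saddle point, the reacting atoms C3, S2, O4, C8 and C1 form a ring of five atoms.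

The saddle point and the minima on both sides were optimised at B3LYP-D3(BJ)/def2-SVP, and every other level here is a single point on those geometries. What does each of these other levels do to the barrier, and how high is the barrier at each one? For all that comes next, barriers are counted from the separated molecules; unless something else is named they are given in electronic energy, in the gas phase, at B3LYP-D3(BJ)/def2-SVP.

The first level to visit keeps the basis set of the geometry's own level. Here, going from B3LYP-D3(BJ)/def2-SVP to B3LYP/def2-SVP//B3LYP-D3(BJ)/def2-SVP, in electronic energy in the gas phase, raises the barrier, counted from the separated molecules, by 9.8 kcal/mol. The next two levels keep the name of the method and exchange the basis set. For the first of them, going from B3LYP-D3(BJ)/def2-SVP to B3LYP-D3(BJ)/6-31G(d)//B3LYP-D3(BJ)/def2-SVP, in electronic energy in the gas phase, moves the barrier, counted from the separated molecules, by 0.1 kcal/mol, which counts as about the same. For the second, going from B3LYP-D3(BJ)/def2-SVP to B3LYP-D3(BJ)/def2-TZVP//B3LYP-D3(BJ)/def2-SVP, in electronic energy in the gas phase, raises the barrier, counted from the separated molecules, by 7.4 kcal/mol. The last two levels use a different density functional, first with the original basis set and then with another. In the first case, going from B3LYP-D3(BJ)/def2-SVP to ωB97X-D/def2-SVP//B3LYP-D3(BJ)/def2-SVP, in electronic energy in the gas phase, raises the barrier, counted from the separated molecules, by 4.7 kcal/mol. In the second, going from B3LYP-D3(BJ)/def2-SVP to ωB97X-D/def2-TZVP//B3LYP-D3(BJ)/def2-SVP, in electronic energy in the gas phase, raises the barrier, counted from the separated molecules, by 12.3 kcal/mol.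

Now the barriers themselves, in the same order of levels. On the geometries optimised at B3LYP-D3(BJ)/def2-SVP, the saddle point's and those of the minima on both sides, the barrier in electronic energy above the separated molecules in the gas phase comes to 8.0 kcal/mol at B3LYP-D3(BJ)/def2-SVP, 17.8 kcal/mol at B3LYP/def2-SVP, 7.9 kcal/mol at B3LYP-D3(BJ)/6-31G(d), 15.4 kcal/mol at B3LYP-D3(BJ)/def2-TZVP, 12.7 kcal/mol at ωB97X-D/def2-SVP and 20.3 kcal/mol at ωB97X-D/def2-TZVP.

The reaction energies remain, again level by level. The geometry's own level yields a reaction energy of -64.9 kcal/mol in electronic energy between the separate, relaxed molecules of the two sides at B3LYP-D3(BJ)/def2-SVP in the gas phase. Beside it stands a reaction energy of -54.5 kcal/mol in electronic energy between the separate, relaxed molecules of the two sides at B3LYP/def2-SVP//B3LYP-D3(BJ)/def2-SVP in the gas phase. The two levels with the exchanged basis set yield a reaction energy of -63.5 kcal/mol in electronic energy between the separate, relaxed molecules of the two sides at B3LYP-D3(BJ)/6-31G(d)//B3LYP-D3(BJ)/def2-SVP in the gas phase and a reaction energy of -47.0 kcal/mol in electronic energy between the separate, relaxed molecules of the two sides at B3LYP-D3(BJ)/def2-TZVP//B3LYP-D3(BJ)/def2-SVP in the gas phase. The final pair yields a reaction energy of -70.8 kcal/mol in electronic energy between the separate, relaxed molecules of the two sides at ωB97X-D/def2-SVP//B3LYP-D3(BJ)/def2-SVP in the gas phase and a reaction energy of -52.8 kcal/mol in electronic energy between the separate, relaxed molecules of the two sides at ωB97X-D/def2-TZVP//B3LYP-D3(BJ)/def2-SVP in the gas phase.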